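`c1[cH:7][c:5]([n:4]([CH3:10])c1)-[c:3]1[cH:9]c(nc(N)[c:8]1[C:2]#N)-c1sccc1`

A pyridine ring sits at the centre of this molecule, and two five-membered rings hang on it by single bonds: a thiophene ring beside the ring nitrogen and, at C3, a pyrrole ring whose nitrogen carries a methyl group. Here it is: `c1[cH:7][c:5]([n:4]([CH3:10])c1)-[c:3]1[cH:9]c(nc(N)[c:8]1[C:2]#N)-c1sccc1`. The pyridine ring also bears an amino group on the other carbon beside its ring nitrogen.

You asked what it takes for the pyrrole ring to swing round on its bond to the pyridine ring. Every figure in this answer has one origin. A neural network potential named OrbMol v2 yielded the energies and geometries. The bond that matters is C5-C3, and the thiophene ring and the amino group lie out beyond C8 and C9, on the far stretch of the pyridine ring. The step is a biaryl-type turn through the plane. Start and end carry identical bonds, and only the turn separates them. Now look at who meets whom. Next to the axis, C7 bears a hydrogen, N4 bears a methyl group, C9 bears a hydrogen and C8 bears a cyano group. In the flat form N4 lines up with C9, and C7 with C8.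

The drawing leaves several questions open. How far out of line do the rings sit at rest? How snugly do those neighbours pass each other? Does the bond C5-C3 stretch on the way? How tall is the saddle, and does either end lie below the other?

Begin with the shape. The twist of one ring against the other goes from about 40° in the first minimum to 0° at the saddle and to about 40° in the second minimum. The dihedral angle N4-C5-C3-C8 measures 180° in the transition state. Next come the two meeting points. At the saddle point, where N4 meets C9, H10···H9 is down to 2.02 Å, and where C7 passes C8, the nearest approach is H7···C2 at 2.28 Å. Then turn to the bond itself and the angle beside it. C5-C3 is 1.47 Å in the transition structure, against 1.46 Å in the first minimum and 1.46 Å in the second minimum. In the first minimum the angle C5-C3-C9 is 122°, at the saddle point 123°, in the second minimum 121°. The potential approximates ωB97M-V in def2-TZVPD. With that footing stated, we can go on to the energies. The measure is gas-phase electronic energy, from the first minimum. The turn passes over a saddle point 4.2 kcal/mol above the start. A single initial conformer stands behind the barrier. Now compare the two ends of the path. The end minus the start is 0.0 kcal/mol, too little to call one the lower. One last point concerns the route. Only this passage was computed, not the one that brings N4 past C8.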